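Student: When somebody says "the barrier" of this cycloaddition, which number is meant?

Tutor: Let us begin with the two molecules as drawn. The diene `N#C[C:2]([CH:4]=[CH2:1])=[CH2:5]` carries a cyano group on C2, an inner carbon, and both of its ends, C1 and C5, are methylene groups. The alkene `C/[CH:7]=[CH:8]/C#N` bears a methyl group on C7 and a cyano group on C8. In `C[C@@H:7]1[CH2:5][C:2](C#N)=[CH:4][CH2:1][C@H:8]1C#N` a six-membered ring has closed: C1-C8 forms and C5-C7 forms. C1-C4, C2-C5 and C8-C7 each drop to a single bond, and C4-C2 rises to a double bond. At the saddle point the reacting atoms form a ring of six atoms, in the endo arrangement. How high does that saddle point lie, and how does the answer depend on the way it is quoted?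

A convention comes before any number: barriers are counted from the separated molecules; unless something else is named they are given in electronic energy, in the gas phase, at ωB97M-V/def2-TZVP//B3LYP-D3(BJ)/def2-SVP. For this step the calculation finds a barrier of 22.0 kcal/mol in electronic energy above the separated molecules at ωB97M-V/def2-TZVP//B3LYP-D3(BJ)/def2-SVP in the gas phase.

Now we go through the kinds of energy in turn. With the vibrational ground level counted in, we have a barrier of 23.8 kcal/mol in electronic energy with zero-point energy above the separated molecules at ωB97M-V/def2-TZVP//B3LYP-D3(BJ)/def2-SVP in the gas phase. The thermal terms then lead to a barrier of 22.9 kcal/mol in enthalpy above the separated molecules at ωB97M-V/def2-TZVP//B3LYP-D3(BJ)/def2-SVP in the gas phase. What happens on going to free energy? There, going from electronic energy to free energy (harmonic, 1 atm) at B3LYP-D3(BJ)/def2-SVP in the gas phase raises the barrier, counted from the separated molecules, by 14.8 kcal/mol. The same saddle point is then quoted with a barrier of 36.8 kcal/mol in free energy (harmonic, 1 atm) above the separated molecules at ωB97M-V/def2-TZVP//B3LYP-D3(BJ)/def2-SVP in the gas phase.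

Soft vibrations can be handled in another way. In the treatment after Grimme, the entropy of each vibration lies between that of a harmonic oscillator and that of a free rotor, moving toward the rotor as the vibration gets softer, while zero-point energy and enthalpy remain harmonic. Computed this way, the step has a barrier of 37.3 kcal/mol in free energy (low modes after Grimme, 1 atm) above the separated molecules at ωB97M-V/def2-TZVP//B3LYP-D3(BJ)/def2-SVP in the gas phase. With the other standard state it has a barrier of 35.4 kcal/mol in free energy (low modes after Grimme, 1 M) above the separated molecules at ωB97M-V/def2-TZVP//B3LYP-D3(BJ)/def2-SVP in the gas phase.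

What do other levels give on the same geometries? Side by side, with the saddle point and the minima on both sides kept as optimised at B3LYP-D3(BJ)/def2-SVP, the barrier in electronic energy above the separated molecules in the gas phase comes to 15.3 kcal/mol at B3LYP-D3(BJ)/def2-SVP, 15.8 kcal/mol at PBE0-D3(BJ)/def2-TZVP, 19.4 kcal/mol at ωB97X-D/def2-SVP, 22.4 kcal/mol at ωB97X-D/def2-TZVP and 22.0 kcal/mol at ωB97M-V/def2-TZVP. Against the geometry's own level, going from B3LYP-D3(BJ)/def2-SVP to PBE0-D3(BJ)/def2-TZVP//B3LYP-D3(BJ)/def2-SVP, in electronic energy in the gas phase, moves the barrier, counted from the separated molecules, by 0.6 kcal/mol, which counts as about the same. Next, going from B3LYP-D3(BJ)/def2-SVP to ωB97X-D/def2-SVP//B3LYP-D3(BJ)/def2-SVP, in electronic energy in the gas phase, raises the barrier, counted from the separated molecules, by 4.2 kcal/mol. With the triple-zeta basis, going from B3LYP-D3(BJ)/def2-SVP to ωB97X-D/def2-TZVP//B3LYP-D3(BJ)/def2-SVP, in electronic energy in the gas phase, raises the barrier, counted from the separated molecules, by 7.1 kcal/mol.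

The medium remains. For toluene, going from the gas phase to a conductor-like polarizable continuum model of toluene at B3LYP-D3(BJ)/def2-SVP, in electronic energy, moves the barrier, counted from the separated molecules, by 0.6 kcal/mol, which counts as about the same. For acetonitrile, going from the gas phase to a conductor-like polarizable continuum model of acetonitrile at B3LYP-D3(BJ)/def2-SVP, in electronic energy, lowers the barrier, counted from the separated molecules, by 1.4 kcal/mol.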